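`Clc1ccc([CH:3]=[N+:2]=[N-:1])cc1.FC(F)[C:6]#[CH:5]>>FC(F)[C:6]1=[CH:5][N:1]=[N:2][C@H:3]1c1ccc(Cl)cc1`

`[CH2:3]=[N+:2]=[N-:1].FC(F)[C:6]#[CH:5]>>FC(F)[C:6]1=[CH:5][N:1]=[N:2][CH2:3]1`

The pair shown is made of two reactions of a single class: from left to right as drawn, a 1,3-dipolar cycloaddition of a diazo compound to an alkyne each time.

One group separates these two reactions: C3 of the 4-chlorophenyl member carries a 4-chlorophenyl group where C3 of the hydrogen member carries a hydrogen atom. On the left-hand side of each reaction stand two molecules, a diazo compound and the same terminal alkyne. The diazo compound is the chain C3, N2, N1, with C3 double-bonded to N2, a formal plus charge on N2 and a formal minus charge on N1. The alkyne has a triple bond between C5, which bears a hydrogen, and C6, which bears a difluoromethyl group. On the right-hand side of each reaction stands one molecule with a five-membered ring, made up of C3, N2, N1, C5 and C6. Two bonds are new there, C3-C6 and N1-C5. C3-N2 drops to a single bond. C6-C5 is a double bond on the right, and the triple bond of the alkyne is gone. The formal charges on N1 and N2 are gone as well. The changed group stands directly on C3, one of the atoms whose bonds change, on both sides of the reaction: on the left on the carbon end of the diazo chain, on the right on the ring carbon bonded to C6 and N2. That ring carbon is a stereocentre as drawn in the 4-chlorophenyl member and a methylene carbon in the hydrogen member.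

Lower means more negative or less positive, and a lower member is named only where the two differ by more than 1.0 kcal/mol; what is compared throughout is the electronic reaction energy in the gas phase; a reaction energy is, for both members, the difference between the separate, relaxed molecules of the two sides, left-hand side subtracted from right-hand side; structures are not part of the comparison: reactants and products are those optimised at B3LYP-D3(BJ)/def2-SVP for both levels.

At M06-2X/def2-TZVP, -51.1 kcal/mol is computed as the reaction energy of the 4-chlorophenyl member, -56.4 kcal/mol as that of the hydrogen member; the two differ by 5.3 kcal/mol, with the hydrogen member the lower.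

At ωB97M-V/def2-TZVP the 4-chlorophenyl member shows a reaction energy of -56.5 kcal/mol, the hydrogen member one of -60.5 kcal/mol; the difference comes to 4.0 kcal/mol, and the lower value belongs to the hydrogen member.

The difference, the hydrogen member's reaction energy less the 4-chlorophenyl member's, is what a formal exchange would cost or give: the hydrogen member's reaction forwards together with the 4-chlorophenyl member's backwards.

On going from M06-2X/def2-TZVP to ωB97M-V/def2-TZVP the reaction energy of the 4-chlorophenyl member shifts by -5.4 kcal/mol, the one of the hydrogen member by -4.1 kcal/mol; the difference reads -5.3 kcal/mol at M06-2X/def2-TZVP and -4.0 kcal/mol at ωB97M-V/def2-TZVP and so changes by 1.3 kcal/mol.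

For 329 pairs from 315 reactions of the class, signs aside, the median is 5.1 kcal/mol for a reaction energy's shift and 0.4 kcal/mol for a difference's change, and 0.7 kcal/mol bounds the change in eight pairs out of ten; of 261 pairs with a lower member at M06-2X/def2-TZVP, that member is still the lower at ωB97M-V/def2-TZVP in 254, the other one in none, and the call is too close in 7; this pair was itself counted.

For one more pair from the class, take the difference as it stands at M06-2X/def2-TZVP and use that value at ωB97M-V/def2-TZVP: eight pairs out of ten stay within 0.7 kcal/mol; the lower member stays the lower in 254 of 261 pairs that can be ranked; for a single reaction energy the median shift is 5.1 kcal/mol, two times the difference's 0.4 kcal/mol or more; agreement between the two settings is counted; the accuracy of either level is a separate matter.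

For this pair the rule is off by 1.3 kcal/mol, a miss outside the 0.7 kcal/mol that covers eight pairs in ten; the hydrogen member stays the lower member, at M06-2X/def2-TZVP and at ωB97M-V/def2-TZVP.

How often such an estimate holds was counted on some computed cases of the class; for further cases it may hold less often.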